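Which bonds have to be made and broken when this chlorine-bearing diene becomes its isomer, and how high is the barrier of that step?

Take the reaction as drawn, `C[C@@H:6](c1cccc(Cl)c1)/[CH:8]=[CH:5]\[CH:9]=[CH2:1]>>C/[C:6](c1cccc(Cl)c1)=[CH:8]\[CH:5]=[CH:9]/[CH3:1]`: H6-C1 has to be made and H6-C6 has to be broken. As drawn, from left to right, this step is a [1,5]-sigmatropic hydrogen shift.

One bond forms and one bond breaks, and H6 is the atom they share. Now look at the reactant, `[CH2:1]=[CH:9]/[CH:5]=[CH:8]\[C@@H:6](C)c1cccc(Cl)c1`. It holds an open chain of five labelled carbons, in the sequence C6, C8, C5, C9, C1. C6 is a stereocentre with four different partners: H6, a methyl group, C8 and a benzene ring whose chlorine stands meta to the ring carbon bound to C6. C8 is double-bonded to C5, C5 is singly bonded to C9, and C9 is double-bonded to C1, so the chain contains a conjugated diene with a methylene end at C1. The C8-C5 double bond is drawn cis, with C6 and C9 on the same side of it. C8, C5 and C9 each carry one hydrogen, and these three hydrogens stay where they are.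

H6 starts on C6 and ends on C1, at the other end of the chain. C6-C8 rises to a double bond, C8-C5 drops to a single bond, C5-C9 rises to a double bond, and C9-C1 drops to a single bond.

The product, `[CH3:1]/[CH:9]=[CH:5]\[CH:8]=[C:6](/C)c1cccc(Cl)c1`, is again a conjugated diene, with new double bonds at C6-C8 and C5-C9. C6 is no stereocentre here: it bears the methyl group, the benzene ring and the double bond to C8. C1 has become a methyl group that holds the former H6. The C5-C9 double bond is drawn cis, and across C6-C8 the drawing puts the methyl group on the side of C5.

Counted from the reactant at its lowest located minimum: electronic energies, gas phase, geometries from B3LYP-D3(BJ)/def2-SVP throughout. The barrier of this step: 34.6 kcal/mol at B3LYP/def2-SVP; 32.7 kcal/mol at B3LYP-D3(BJ)/def2-SVP; the move, -1.9 kcal/mol. For that change the class's median is -1.2 kcal/mol over 502 steps computed alike; eight of ten lie between -2.9 kcal/mol and +0.6 kcal/mol; this step lies inside that span. For a next step of this class computed alike: add the class's median to the barrier at B3LYP/def2-SVP and allow for 1.8 kcal/mol: so near the sum came to the barrier at B3LYP-D3(BJ)/def2-SVP in eight of ten or more of these steps. On this step itself 34.6 kcal/mol with the median added gives 33.4 kcal/mol, 0.7 kcal/mol from the 32.7 kcal/mol at B3LYP-D3(BJ)/def2-SVP: within that allowance.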